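`C/[C:5](C1OCCO1)=[S+:9]\[O-:2].[CH:8]#[CH:4]`

The ring in which the bonds change has five atoms at the saddle point, C5, S9 and O2 from one partner and C4 and C8 from the other, in the reaction `C/[C:5](C1OCCO1)=[S+:9]\[O-:2].[CH:8]#[CH:4]>>C[C@:5]1(C2OCCO2)[S:9][O:2][CH:4]=[CH:8]1`. The sulfur-containing partner carries a three-atom chain: C5 is doubly bonded to S9 and S9 is singly bonded to O2, with a formal positive charge on S9 and a formal negative charge on O2. C5 also bears a methyl group and a dioxolane ring, attached through the ring carbon that stands between its two oxygens. The other partner is acetylene, with C8 and C4 joined by a triple bond and one hydrogen on each.

Reading across the arrow, the two ends of the chain each gain a new bond to a carbon of acetylene. Two bonds form, C5-C8 and O2-C4, and every atom of both partners stands in the product. C5-S9 drops to a single bond, and C8-C4 drops to a double bond. The two carbons of acetylene are equivalent as drawn, so a single connectivity of the ring results. The product holds a five-membered ring that runs from C5 through S9, O2, C4 and C8 back to C5, with its one double bond between C4 and C8. The formal charges on S9 and O2 are gone as drawn. C5 now holds four different groups, the methyl group, the dioxolane ring, S9 and C8, and is drawn as a stereocentre. The methyl group and the dioxolane ring take no part in the bond changes.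

Each number in a solvent rests on single points at the gas-phase geometries, in electronic energy at B3LYP-D3(BJ)/def2-SVP, and is set against the gas phase; the barrier is counted from the complex of the two partners; up to 0.5 kcal/mol counts as about the same. For this step the calculation gives a barrier of 21.8 kcal/mol in the gas phase. The conductor-like model raises the barrier by 0.7 kcal/mol in acetonitrile and raises it by 0.4 kcal/mol in toluene: the second counts as about the same as in the gas phase. SMD raises the barrier by 0.1 kcal/mol in acetonitrile and leaves it unchanged to the tenth of a kcal/mol in toluene: both count as about the same as in the gas phase. Between the conductor-like model and SMD the barrier differs most for acetonitrile: by 0.6 kcal/mol, SMD's being the lower. By charge is meant the IAO charge. The labelled atoms are C5, S9 and O2 of the chain and C8 and C4 of acetylene; at them C5-C8 and O2-C4 form, C5-S9 drops to a single bond, C8-C4 drops to a double bond, and S9-O2 stands as a single bond on both sides as drawn. Signs aside, the labelled atoms bear 0.46 e less charge at the transition state than at the reactant end of the path. Of every 100 steps computed alike whose labelled atoms bear over 0.10 e less charge, signs aside, at the transition state, acetonitrile in the conductor-like model lowers the barrier in 30, leaves it about the same in 35 and raises it in 35: this step is one of the 35 with the higher barrier; in SMD acetonitrile leaves this step's barrier about the same. A basis as small as def2-SVP describes oxidised sulfur poorly. On the same geometries the more reliable ωB97M-V/def2-TZVP gives this step a gas-phase barrier of 29.1 kcal/mol.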